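`[H]/[N:8]=[NH+:2]\[C-:9](N)O.[CH4:3]`

Let us walk through this one slowly, and you keep your eye on the atoms. The bonds to be made are C9-C3 and N8-H3, both new bonds; the bond to be given up is C3-H3, which breaks. With the drop of N2-N8 from a double to a single bond, that is the whole bookkeeping of the drawn bonds, and it is worth seeing where each atom sits.

The reactants are `[H]/[N:8]=[NH+:2]\[C-:9](N)O` and methane, `[CH4:3]`. In the partner of methane, C9 carries a formal negative charge, an amino group and a hydroxyl group. It is bonded to N2, which carries a formal positive charge and one hydrogen, and N2 is drawn with a double bond to N8. N8 is the end of this three-atom chain and has one hydrogen of its own. Methane offers its carbon, C3, and one of its hydrogens, H3. The product is `N[C:9](O)([NH:2][NH2:8])[CH3:3]`. What has happened to methane? It has been split across the chain: the methyl group now stands on C9, and the former H3 stands on N8.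

So you have three questions. How high is the barrier? Where on the path does the transition state lie? And do the two bonds to H3, the one given up and the one made, change at once or one after the other?

Two conventions are needed, and then we go. On energies, what follows is electronic energy at B3LYP-D3(BJ)/def2-SVP in the gas phase wherever nothing else is named, with each barrier counted from the complex of the two partners. On bonding, by bond order is meant the Wiberg bond order in the IAO basis.

Start at the reactant end and look at the three distances around methane: how far is C3 from C9, how far is H3 from N8, and what does H3 still have with its own carbon? 1% into the stretch of the path in which the bonds change, the electronic energy at B3LYP-D3(BJ)/def2-SVP in the gas phase stands at 8.9 kcal/mol above the complex of the two partners; C9-C3 is 2.82 Å long (bond order 0.02), N8-H3 is 1.96 Å long (0.08), C3-H3 is 1.11 Å long (0.89).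

Now to the top of the path. How much does the passage cost? The computed profile has a barrier of 30.0 kcal/mol in electronic energy above the complex of the two partners at B3LYP-D3(BJ)/def2-SVP in the gas phase. On the same geometries, a second treatment of the energy yields a barrier of 29.2 kcal/mol in electronic energy above the complex of the two partners at ωB97M-V/def2-TZVP//B3LYP-D3(BJ)/def2-SVP in the gas phase. And where is that summit? In the calculation, the transition state lies at 38% of the stretch of the path in which the bonds change.

Next comes the hydrogen. H3 takes part in two of the changing bonds. It is the atom to watch. Does it let go of the carbon and only then take hold of the nitrogen? As for these two bonds, along the path N8-H3 and C3-H3 change together. You can put a position to each of them: N8-H3 is half changed at 36% of the stretch of the path in which the bonds change, and C3-H3 is half changed at 36% of that stretch.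

That leaves the carbon-carbon contact. For it the calculation finds that C9-C3 is half changed at 56% of that stretch.

Finally, go to the product end and ask the same three things as at the start: where does the methyl carbon stand relative to C9, how is the former H3 held by N8, and what remains between H3 and C3? 98% into the stretch of the path in which the bonds change, the electronic energy at B3LYP-D3(BJ)/def2-SVP in the gas phase stands at 8.3 kcal/mol below the complex of the two partners; C9-C3 is 1.82 Å long (bond order 0.85), N8-H3 is 1.02 Å long (0.90), C3-H3 is 2.22 Å long (0.01).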